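One group is exchanged between these two reactions: the aldehyde `CN(C)C(=O)CC=O` carries a dimethylcarbamoyl group where the aldehyde `O=CCc1c(F)c(F)c(F)c(F)c1F` carries a pentafluorophenyl group. The diene `C=C/C=C/C` stays the same in both, and the dimethylcarbamoyl reaction is drawn as `C/[CH:8]=[CH:2]/[CH:7]=[CH2:3].CN(C)C(=O)C[CH:5]=[O:4]>>CN(C)C(=O)C[C@H:5]1[CH2:3][CH:7]=[CH:2][C@H:8](C)[O:4]1`. Two bonds form: C3-C5, from the methylene end of the diene to the aldehyde carbon, and C8-O4, from the aldehyde oxygen to the diene carbon that bears the methyl group. A six-membered ring closes. C5-O4 drops to a single bond, C3-C7 and C2-C8 drop to single bonds, and C7-C2 rises to a double bond. The exchanged group stands on none of these atoms. It is bonded to the methylene carbon attached to C5, outside the ring that closes.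

Two questions are open. What happens to the barrier when the group is exchanged? And what differs at the transition state, at the bond on C5 and at the bond on C8?

Throughout, the level is ωB97M-V/def2-TZVP//B3LYP-D3(BJ)/def2-SVP in the gas phase, the energies are given in electronic energy and a barrier is counted from the separated molecules, unless something else is named. In the calculation, going from the dimethylcarbamoyl member to the pentafluorophenyl member raises the barrier in electronic energy above the separated molecules at ωB97M-V/def2-TZVP//B3LYP-D3(BJ)/def2-SVP in the gas phase by 3.1 kcal/mol, from 20.2 kcal/mol to 23.3 kcal/mol. A second comparison stands beside it: the barrier in electronic energy above the separated molecules at B3LYP-D3(BJ)/def2-SVP in the gas phase for the dimethylcarbamoyl member, 14.1 kcal/mol, is lower than that for the pentafluorophenyl member, 17.6 kcal/mol.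

C5 is the reacting atom joined to the carbon that bears the group. The next bond to ask about is C3-C5. How long is it at each saddle point? Here C3-C5 at the transition state of the pentafluorophenyl member, 2.08 Å, is longer than that bond at the transition state of the dimethylcarbamoyl member, 2.02 Å.

The bond on C8 comes next, along with the progress of both new bonds. Here by bond order is meant the Wiberg bond order in the IAO basis, at B3LYP-D3(BJ)/def2-SVP. On these two points, the two members are about the same in the C8-O4 distance and the mean share of their change in bond order that the two forming bonds have made, all at the transition state. Which of the two new bonds has come further in the dimethylcarbamoyl member? The optimised structure answers plainly: at the transition state of the dimethylcarbamoyl member, C3-C5 is further along than C8-O4. How evenly do the bonds change? The dimethylcarbamoyl member shows a synchronicity of 0.79 at the transition state of the dimethylcarbamoyl member, and the pentafluorophenyl member shows a synchronicity of 0.84 at the transition state of the pentafluorophenyl member.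

The step ends in the rings `C[C@H]1C=CC[C@H](CC(=O)N(C)C)O1` and `C[C@@H]1C=CC[C@@H](Cc2c(F)c(F)c(F)c(F)c2F)O1`. For the whole step, the reaction energy in electronic energy between the separate, relaxed molecules of the two sides at ωB97M-V/def2-TZVP//B3LYP-D3(BJ)/def2-SVP in the gas phase for the dimethylcarbamoyl member, -28.8 kcal/mol, and that for the pentafluorophenyl member, -29.7 kcal/mol, are about the same.

Does the C3-C5 distance at the transition state go along with the barrier in this pair?

In this pair the lower barrier in electronic energy above the separated molecules at ωB97M-V/def2-TZVP//B3LYP-D3(BJ)/def2-SVP in the gas phase goes with the shorter C3-C5 distance at the transition state.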